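Exam question: for the reaction `Fc1ccc([N:4]=[N+:5]=[N-:3])cc1.C/[CH:6]=[CH:8]\CC#N>>C[C@@H:6]1[N:4](c2ccc(F)cc2)[N:5]=[N:3][C@@H:8]1CC#N`, follow the path from the reactant end onward and state where the transition state lies and how high it stands.

The reactant end holds two separate molecules. The first, `[N-:3]=[N+:5]=[N:4]c1ccc(F)cc1`, is a benzene ring with a fluorine atom on one carbon and an azide chain of three nitrogen atoms on the opposite carbon. N4 is the nitrogen bonded to the ring, N5 is the central one with the formal positive charge, and N3 is the terminal one with the formal negative charge. As drawn, N4 and N5 share a double bond, and so do N5 and N3. The second, `C/[CH:6]=[CH:8]\CC#N`, has its carbon-carbon double bond between C6 and C8. C6 carries a methyl group. C8 carries a methylene group, and that methylene carries the cyano group.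

The step drawn here, read from left to right, is a 1,3-dipolar cycloaddition of an azide to an alkene.

Two bonds form: N4-C6 and N3-C8. N4-N5 drops to a single bond, and C6-C8 drops to a single bond. N3-N5 is drawn double on both sides of the arrow. The product as drawn has a five-membered ring. Its members, going round, are C6, N4, N5, N3 and C8. N4 keeps the fluorine-bearing benzene ring, and each ring carbon keeps its substituent.

From here on, the level is B3LYP-D3(BJ)/def2-SVP in the gas phase, the energies are given in electronic energy and a barrier is counted from the complex of the two partners, unless something else is named. Throughout, bond orders are Wiberg bond orders in the IAO basis.

The pairs to watch are N4 with C6 and N3 with C8. How far apart do they stand at the start? 1% into the stretch of the path in which the bonds change, the electronic energy at B3LYP-D3(BJ)/def2-SVP in the gas phase stands at 9.5 kcal/mol above the complex of the two partners; N4-C6 is 2.56 Å long (bond order 0.05), N3-C8 is 2.58 Å long (0.05).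

Where does the transition state lie? 43% of the stretch of the path in which the bonds change lies before the transition state. Judged by how far the bond changes have come at the transition state, 36% on average (under 40% early, over 60% late), the transition state is early; the per cent of the stretch says where it lies on the way, which is another measure.

How high does it stand? The saddle point comes at a barrier of 19.7 kcal/mol above the complex of the two partners, in electronic energy at B3LYP-D3(BJ)/def2-SVP in the gas phase. A second evaluation on these structures puts the climb at a barrier of 24.3 kcal/mol above the complex of the two partners, in electronic energy at ωB97M-V/def2-TZVP//B3LYP-D3(BJ)/def2-SVP in the gas phase. The path has a single stage.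

Look again at N4-C6 and N3-C8, the two new bonds. 100% into the stretch of the path in which the bonds change, the electronic energy at B3LYP-D3(BJ)/def2-SVP in the gas phase stands at 11.9 kcal/mol below the complex of the two partners; N4-C6 is 1.59 Å long (bond order 0.88), N3-C8 is 1.52 Å long (0.96). The path goes on beyond the point at 100% of that stretch: the energy there is still 6.4 kcal/mol above the minimum at the product end of the path. The calculation gives a reaction energy of -18.3 kcal/mol between the minima at the two ends of the path, in electronic energy at B3LYP-D3(BJ)/def2-SVP in the gas phase.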